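Student: What happens between the two sides of this step, and what does its reaction energy come to?

Tutor: Start with the drawing: `COC(=O)[c:9]1c(=O)o[cH:8][cH:3][cH:7]1.CC(=O)O[CH:5]=[CH2:4]>>COC(=O)[C@:9]12C(=O)O[C@H:8]([CH:3]=[CH:7]1)[CH2:4][C@@H:5]2OC(C)=O`. The step drawn here, read from left to right, is a Diels-Alder reaction of a 2-pyrone with an alkene. Look at what sits on the reacting atoms. In the pyrone, C9 carries the methyl ester group and stands beside the lactone carbonyl, and C8, at the other end of the diene, carries the ring oxygen. That molecule is a six-membered ring holding one oxygen atom. The alkene is vinyl acetate: its acetoxy group stands on C5, and C4 is a methylene end. The reactant side holds two molecules and the product side one, a bicyclic lactone with C9 and C8 as its bridgeheads. Two bonds are new on the product side. C9-C5 forms between the carbon with the ester group and the carbon with the acetoxy group. C8-C4 forms between the carbon with the ring oxygen and the methylene end. The new carbocycle runs through C9, C7, C3, C8, C4 and C5. No link between two atoms is gone from the drawing. C9-C7 drops to a single bond, C3-C8 drops to a single bond, and C5-C4 drops to a single bond. C7-C3 rises to a double bond, the only carbon-carbon double bond in the product. C9, C8 and C5 are drawn as stereocentres in the product, and C9 is quaternary. The geometries, the harmonic frequencies and the energies all come from one level, B3LYP-D3(BJ)/def2-SVP in the gas phase; throughout this class two molecules become one; for both reaction energies the reactant side's energy is taken off the product side's: a difference between the separate, relaxed molecules of the two sides. This step's reaction energy: -26.8 kcal/mol in electronic energy, -22.4 kcal/mol with zero-point energy; the correction is +4.4 kcal/mol. The correction is a change in zero-point energy, the energy that every vibration keeps even at absolute zero: where two molecules join, part of their translation and rotation turns into new vibrations, which add to the product side's zero-point energy. Over 22,029 computed steps of every class in which two molecules become one (up to 28 non-hydrogen atoms), around a median of +4.5 kcal/mol, four in five of the corrections lie from +3.4 kcal/mol to +5.6 kcal/mol; where no class is known, add 4.5 kcal/mol to the electronic reaction energy and keep a margin of 1.1 kcal/mol. That count is mostly of cycloadditions, though, and a whole class of any kind can lie outside its margin. Among 317 counted steps of this class the median correction is +4.5 kcal/mol; +4.1 kcal/mol to +4.9 kcal/mol holds four in five; this step's own correction lies inside that range. On a further step of the class the estimate of the reaction energy with zero-point energy is its electronic reaction energy plus 4.5 kcal/mol, give or take 0.4 kcal/mol (how far that range reaches from its median); neither margin says how accurate a reaction energy is at this level: each measures the spread of the correction. On this step, by the count of molecules alone, -26.8 kcal/mol plus 4.5 kcal/mol gives -22.3 kcal/mol, 0.1 kcal/mol from the computed -22.4 kcal/mol: inside the count's margin of 1.1 kcal/mol. The class's rule on this step: -26.8 kcal/mol plus 4.5 kcal/mol gives -22.3 kcal/mol, 0.1 kcal/mol from the computed -22.4 kcal/mol, inside the class's margin of 0.4 kcal/mol; of the two rules neither lands nearer.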